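In `c1ccc([C@@H:5]2[CH:7]=[CH:6][CH2:4][N:8]=[N:1]2)nc1>>c1ccc(/[CH:5]=[CH:7]\[CH:6]=[CH2:4])nc1.[N:1]#[N:8]` the bonds that have to be broken are C5-N1 and C4-N8, and every other change falls on a bond already present in the reactant. The step drawn here, read from left to right, is a retro-Diels-Alder loss of dinitrogen from a 3,6-dihydropyridazine to a diene.

The reactant is a six-membered ring built from C5, C7, C6, C4, N8 and N1. It holds two double bonds, C7-C6 between two carbons and N8-N1 between two nitrogens. C5 and C4 are the two saturated ring carbons, and each of them links one double bond to the other: C5 is bonded to C7 and N1, C4 to C6 and N8. C5-N1 breaks and C4-N8 breaks in the same step. The ring opens at these two bonds, and N1 and N8 leave as a molecule of dinitrogen, `[N:1]#[N:8]`, in which N8-N1 is a triple bond where the ring had a double bond. The four carbons stay joined as a chain running C5, C7, C6, C4. C5-C7 rises to a double bond, C6-C4 rises to a double bond, and C7-C6 drops to a single bond. The result is the open-chain diene `[CH2:4]=[CH:6]/[CH:7]=[CH:5]\c1ccccn1`, with C4 as its methylene end and C5 as its substituted end.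

The two breaking bonds differ at their carbon ends. C5 bears a hydrogen and a pyridine ring, attached through the ring carbon next to the pyridine nitrogen; that nitrogen is a separate atom from N1 and N8, and the pyridine ring is untouched by the bond changes. With hydrogen, the pyridine ring, C7 and N1 as its four different neighbours, C5 is a stereocentre in the reactant. In the diene it has three neighbours, and the stereocentre is gone. C4 bears two hydrogens in the reactant and keeps both as the methylene end. N1 therefore stands next to the substituted carbon and N8 next to the methylene carbon, and neither nitrogen carries a substituent. As drawn, the pyridine ring on C5 and the vinyl group on C7 stand cis across C5-C7 in the diene. C7 and C6, the middle atoms of the chain, each carry one hydrogen in both structures.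

How far a bond has come means the share that it has made of its change in Wiberg bond order between the path's two ends; energies are electronic, at B3LYP-D3(BJ)/def2-SVP, in the gas phase, counted from the minimum at the reactant end of the path. The barrier comes to 8.6 kcal/mol, the reaction energy to -34.1 kcal/mol. The saddle point in numbers: C5-N1 2.00 Å (bond order 0.48) and C4-N8 1.67 Å (bond order 0.71). 37%: so far, on the mean, the two breaking bonds have come at the saddle point; over 274 steps of the class, computed alike, the median is 38%, and the middle eight tenths run from 35% to 41%: this step lies inside that span. These steps split at their median reaction energy, -31.5 kcal/mol: the more downhill half has its saddle points at a median of 38%, the other half at 39%: within a point of each other: in this class the two halves do not part; this step is of the more downhill half. Three classes computed alike, in the order of their median reaction energies, each with that median and with the median of how far the bonds have come at its saddle points: this step's own class, 274 steps: -31.5 kcal/mol, 38%; 94 steps of the kind a six-electron ring closure of a dienylketene to a cyclohexa-2,4-dienone: -28.2 kcal/mol, 28%; 210 steps of the kind a Diels-Alder reaction of an azine with an alkene: -7.0 kcal/mol, 42%. Eight of ten or more of the steps of this step's class keep within 3 points of its median; allow for as much on a next step of the class. At the more reliable ωB97M-V/def2-TZVP the median reaction energy for the Diels-Alder reaction of an azine with an alkene would be about -13 kcal/mol in place of -7.0 kcal/mol.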